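In `C[N:5]([CH2:9][CH:6]=[CH2:7])[C:2](c1ccco1)=[CH2:3]` the nitrogen N5 carries three groups: a methyl group, an allyl chain that begins at the methylene C9, and the carbon C2. C2 bears a furyl ring and is drawn with a double bond to the terminal methylene C3. The allyl chain runs from C9 through C6 to the terminal methylene C7.

Which bonds must change to reach `C/[N:5]=[C:2](\c1ccco1)[CH2:3][CH2:7][CH:6]=[CH2:9]`? C3-C7 forms and N5-C9 breaks. C2-N5 rises to a double bond and C9-C6 rises to a double bond. C3-C2 drops to a single bond and C6-C7 drops to a single bond. The furyl ring and the methyl group stay where they are. In the calculation the reacting atoms form a ring of six atoms at the transition state, with a chair shape.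

How high is the saddle point? A number needs a convention, and here energies are given in electronic energy at ωB97M-V/def2-TZVP//B3LYP-D3(BJ)/def2-SVP in the gas phase, unless something else is named, and a barrier is counted from the reactant at its lowest located minimum. On that footing the computed climb is a barrier in electronic energy above the reactant at its lowest located minimum at ωB97M-V/def2-TZVP//B3LYP-D3(BJ)/def2-SVP in the gas phase that comes to 41.5 kcal/mol.

From where else can the count start? Following the path back from the saddle point ends in a minimum of its own, and from there the calculation finds a barrier in electronic energy above the minimum at the reactant end of the path at ωB97M-V/def2-TZVP//B3LYP-D3(BJ)/def2-SVP in the gas phase that comes to 35.0 kcal/mol.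

What does zero-point energy do to the count from the lowest minimum? With it the result is a barrier in electronic energy with zero-point energy above the reactant at its lowest located minimum at ωB97M-V/def2-TZVP//B3LYP-D3(BJ)/def2-SVP in the gas phase that comes to 40.6 kcal/mol.

What does the step to enthalpy bring? According to the frequencies, going from electronic energy to enthalpy at B3LYP-D3(BJ)/def2-SVP in the gas phase lowers the barrier, counted from the reactant at its lowest located minimum, by 1.4 kcal/mol. The saddle point then stands at a barrier in enthalpy above the reactant at its lowest located minimum at ωB97M-V/def2-TZVP//B3LYP-D3(BJ)/def2-SVP in the gas phase that comes to 40.2 kcal/mol.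

And the free energy? Here going from electronic energy to free energy (harmonic, 1 atm) at B3LYP-D3(BJ)/def2-SVP in the gas phase moves the barrier, counted from the reactant at its lowest located minimum, by 0.5 kcal/mol, which counts as about the same, and the harmonic treatment yields a barrier in free energy (harmonic, 1 atm) above the reactant at its lowest located minimum at ωB97M-V/def2-TZVP//B3LYP-D3(BJ)/def2-SVP in the gas phase that comes to 41.1 kcal/mol.

Does the treatment of the low modes matter for this molecule? With the other treatment the computed value is a barrier in free energy (low modes after Grimme, 1 atm) above the reactant at its lowest located minimum at ωB97M-V/def2-TZVP//B3LYP-D3(BJ)/def2-SVP in the gas phase that comes to 41.1 kcal/mol.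

One choice remains, the standard state. The standard state of a free energy for dissolved species is a fixed reference concentration of each species, in place of the fixed reference pressure used for a gas. Quoted for that reference, the step has a barrier in free energy (harmonic, 1 M) above the reactant at its lowest located minimum at ωB97M-V/def2-TZVP//B3LYP-D3(BJ)/def2-SVP in the gas phase that comes to 41.1 kcal/mol.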